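On seeing `[H]/[N:1]=[C:3](\C)[CH:9](C)[CH:5](C)[NH:4]N`, the forecaster thought of a hydrogen shift that would run around a ring of six reacting atoms. The reasoning started from the connectivity. N4 carries H4 and an amino group, and it is bonded to C5. C5 is bonded to C9, C9 to C3, and C3 is doubly bonded to N1. The chain from H4 through N4, C5, C9 and C3 to N1 has six members. The changes are these: N1-H4 forms, H4-N4 breaks, and C9-C5 breaks. This leaves two fragments, `C/C=N\N` and `C/C=C(/C)N`.

The forecaster reasoned that all these changes would support one another, so that no separation of charge should be needed. It thought that the amino group on N4 would make the lone pair of that nitrogen a good donor toward C5. The methyl groups on C3, C9 and C5 were expected to stabilise the developing double bonds. In the forecaster's view N1 would be a reasonably basic acceptor for a hydrogen that sits on nitrogen. Against these helps, the forecaster argued that one molecule would split into two and that a carbon-carbon single bond would be given up for a carbon-nitrogen pi bond. The barrier was expected to stay below that of an all-carbon analogue, because the forecaster pictured a nitrogen at each end of the hydrogen shift. For the geometry, the forecaster expected H4 to lie roughly midway between the two nitrogens, with both of its bonds stretched to nearly equal lengths. The forecaster judged that the energy cost of the fragmentation should place the transition state centrally.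

The calculation begins with the hydrogen. The starting structure has H4-N4 at 1.02 Å at the reactant end of the path, and the enamine fragment ends with N1-H4 at 1.01 Å at the product end of the path. Between these limits the optimised saddle point has N1-H4 at 1.30 Å at the transition state. On this new bond, the forecast of 1.32 Å for N1-H4 came out 0.02 Å too long, which counts as a hit. The bond that H4 leaves is found as H4-N4 at 1.27 Å. The forecast of 1.28 Å for H4-N4 came out 0.01 Å too long, which counts as a hit. The carbon skeleton is the remaining part of the ring: the computed structures have C9-C5 at 1.57 Å at the reactant end of the path and C9-C5 at 2.16 Å at the transition state.

Lengths alone do not tell how the electrons are shared out, and for that a convention is needed: the charges are IAO charges and the bond orders are of Wiberg's kind, in the IAO basis, at B3LYP-D3(BJ)/def2-SVP. The three bonds marked as forming or breaking appear as N1-H4 with a bond order of 0.43 at the transition state, H4-N4 with a bond order of 0.47 and C9-C5 with a bond order of 0.42. The three bonds of the ring that change only in order are C5-N4 with a bond order of 1.40, C3-C9 with a bond order of 1.35 and C3-N1 with a bond order of 1.45. Expressed as progress, N1-H4 has covered 47% of the way to its product bond order, H4-N4 has covered 49% of the way to its product bond order, and C9-C5 has covered 55% of the way to its product bond order. On average the three forming and breaking bonds stand at 50% of their change in bond order, and the same analysis yields a synchronicity of 0.95 at the transition state. Along the path the bonds change in one stage. As to where the saddle point lies between the two ends, the blind forecast that the transition state would be central holds: the transition state is central.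

The charges can be followed atom by atom. The migrating hydrogen goes from H4 with a charge of 0.21 e at the reactant end of the path to H4 with a charge of 0.24 e at the transition state. Its acceptor goes from N1 with a charge of -0.45 e at the reactant end of the path to N1 with a charge of -0.48 e at the transition state. For the carbon released by the cleavage the values are C9 with a charge of -0.13 e at the reactant end of the path and C9 with a charge of -0.21 e at the transition state.

The energies remain, and their convention comes with them: barriers are counted from the minimum at the reactant end of the path; unless something else is named they are given in electronic energy, in the gas phase, at ωB97M-V/def2-TZVP//B3LYP-D3(BJ)/def2-SVP. The two fragments are connected to the starting molecule by a reaction energy of 7.3 kcal/mol in electronic energy between the minima at the two ends of the path at ωB97M-V/def2-TZVP//B3LYP-D3(BJ)/def2-SVP in the gas phase. The climb to the saddle point comes out as a 42.5 kcal/mol barrier in electronic energy above the minimum at the reactant end of the path at ωB97M-V/def2-TZVP//B3LYP-D3(BJ)/def2-SVP in the gas phase. Against that value, the blind forecast of 38.0 kcal/mol for the barrier in electronic energy above the minimum at the reactant end of the path at ωB97M-V/def2-TZVP//B3LYP-D3(BJ)/def2-SVP in the gas phase came out 4.5 kcal/mol too low.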